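`C[C:2]#[N+:4][N-:3][C:9](C)=[C:7](C)[CH3:6]`

Which groups sit at the reacting atoms? On the left side C2 carries one methyl group, C9 carries one, and C7 carries two, of which the one with C6 holds H6. The reaction as drawn is `C[C:2]#[N+:4][N-:3][C:9](C)=[C:7](C)[CH3:6]>>C/[CH:2]=[N:4]/[N:3]=[C:9](/C)[C:7](C)=[CH2:6]`.

The step drawn here, read from left to right, is a [1,6] shift of hydrogen from a methyl group, cis to the dipole on the far carbon of the vinyl group, to the nitrile carbon of an N-vinyl nitrile imine, giving an azine. This shift is one of two rival steps of this nitrile imine, and this calculation does not show it to beat the other, ring closure to a 4H-pyrazole.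

What is each molecule? The reactant, `C[C:2]#[N+:4][N-:3][C:9](C)=[C:7](C)[CH3:6]`, is the nitrile imine, with a formal positive charge on N4, a formal negative charge on N3 and a triple bond N4-C2. The product, `C=C(C)/C(C)=N\N=C\C`, is the azine, and it bears no formal charge.

Which bonds are new, and which are gone? H6 passes from C6 to C2: H6-C2 forms and H6-C6 breaks. C6-C7 rises to a double bond, and C9-N3 rises to a double bond. C7-C9 drops to a single bond. N4-C2 is triple on the left and double on the right.

What sits at the reacting atoms on the product side? C2 holds the former H6 and is doubly bonded to N4, and C6 is a methylene end.

The energies are electronic, in the gas phase; a reaction energy is the difference between the reactant and the product, each at its lowest located minimum; the geometries come from B3LYP-D3(BJ)/def2-SVP and stay the same at both levels. For this step the calculation gives a reaction energy of -19.8 kcal/mol at B3LYP-D3(BJ)/def2-SVP and of -27.9 kcal/mol at ωB97M-V/def2-TZVP; the shift is -8.1 kcal/mol. In this class, with 99 steps counted, the shift has its median at -7.2 kcal/mol; -8.6 kcal/mol to -5.9 kcal/mol holds eight of ten; this step is among those counted and lies inside that span. For a further step of this class, its reaction energy at B3LYP-D3(BJ)/def2-SVP less 7.2 kcal/mol stands for the one at ωB97M-V/def2-TZVP, usually to within 1.4 kcal/mol, that span's farthest reach from its median; what the margin covers is the shift's spread among the counted steps, not the error of either level. This step by the rule: -19.8 kcal/mol less 7.2 kcal/mol comes to -27.0 kcal/mol; the calculation at ωB97M-V/def2-TZVP has -27.9 kcal/mol, 0.9 kcal/mol away, inside the margin; without the median shift the two values lie 8.1 kcal/mol apart.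

How often such an estimate holds was counted on some computed cases of the class; for further cases it may hold less often.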